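The bonds that have to be made and broken in `C[C:7]1=[CH:3][C@@H:6](C2CC2)[O:9]1>>C[C:7](/[CH:3]=[CH:6]/C1CC1)=[O:9]` are four: O9-C6, O9-C7, C3-C6 and C7-C3. The step drawn here, read from left to right, is a four-electron ring opening of a 2H-oxete.

The reactant is a four-membered ring of three carbon atoms and one oxygen atom. Its atoms run C7, C3, C6, O9 around the ring, and O9 closes back onto C7. C7 and C3 share the double bond of the ring. C7 bears a methyl group and C3 bears one hydrogen. C6 is a saturated carbon and the stereocentre of the molecule: it carries one hydrogen, a cyclopropyl group, O9 and C3. O9 has no substituent beyond its two ring neighbours, C6 and C7.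

Of the four bonds, O9-C6 breaks, and it is the one bond of the four that does. No bond forms between atoms that are unbonded in the reactant. The other three stay in place and change their order: O9-C7 rises to a double bond, C3-C6 rises to a double bond, and C7-C3 drops to a single bond. No bond of the methyl group on C7 or of the cyclopropyl group on C6 stands among the four, and the three-membered ring of the cyclopropyl group is intact on both sides of the arrow.

The four-membered ring is gone in the product. New are the ketone carbonyl at C7, which keeps its methyl group, and the double bond at C6, drawn trans, where C6 is no stereocentre any more.

Electronic energies in the gas phase, barriers from the reactant at its lowest located minimum; both levels on geometries from B3LYP-D3(BJ)/def2-SVP. From B3LYP-D3(BJ)/def2-SVP to ωB97M-V/def2-TZVP this step's barrier goes from 19.8 kcal/mol to 22.5 kcal/mol: by +2.7 kcal/mol. That move has a median of +3.3 kcal/mol in its class (206 steps computed alike) and runs from +2.5 kcal/mol to +4.7 kcal/mol in eight of ten: this step lies inside that span. For a next step of this class computed alike: add the class's median to the barrier at B3LYP-D3(BJ)/def2-SVP and allow for 1.4 kcal/mol: so near the sum came to the barrier at ωB97M-V/def2-TZVP in eight of ten or more of these steps. For this step the sum is 23.1 kcal/mol and the barrier at ωB97M-V/def2-TZVP 22.5 kcal/mol: 0.6 kcal/mol apart, within the allowance.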